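The question: for the step `Fc1ccc([N:1]=[N+:5]=[N-:8])cc1.C/[CH:6]=[CH:4]\OC(F)(F)F>>C[C@@H:6]1[N:1](c2ccc(F)cc2)[N:5]=[N:8][C@@H:4]1OC(F)(F)F`, how high is the barrier, how long are the two forming bonds at the transition state, and what does that transition state look like?

The forecaster saw the structures, the bonds that change, the level and the medium, and it saw no number from the calculation. As drawn, from left to right, this step is a 1,3-dipolar cycloaddition of an azide to an alkene. Partner A is `[N-:8]=[N+:5]=[N:1]c1ccc(F)cc1`, which bears N1, N5 and N8, and partner B is `C/[CH:6]=[CH:4]\OC(F)(F)F`, which bears C4 and C6.

Start with what the drawing shows. On the azide, N1 carries the aromatic ring with fluorine in the para position, N5 stands in the middle of the chain, and N8 is the terminal nitrogen. On the alkene, C4 carries the trifluoromethoxy group and C6 carries the methyl group. The bonds N1-C6 and N8-C4 form, C6-C4 drops to a single bond, and N1-N5 drops to a single bond. The product is a five-membered ring of N1, N5, N8, C4 and C6, and the aryl group, the methyl group and the trifluoromethoxy group all stay on their atoms.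

The forecaster reasoned that the trifluoromethyl group would pull electron density back towards the oxygen and blunt its donation. It thought the alkene would therefore be only a moderate nucleophile. The forecaster assumed that the fluorine on the ring would change little. The forecaster judged that N8 would be the electrophilic end of the azide and that N1 would be its more nucleophilic end. The forecaster argued that joining C4 to N8 and C6 to N1 would not be the pairing that a strongly polarized alkene would prefer. It concluded that the two new bonds should develop to a similar extent. The transition state should then be central. The barrier should also lack the lowering that a strong donor would bring. The forecaster expected N8-C4 to be slightly longer than N1-C6 because N8 would approach the oxygen-bearing carbon, and it thought that carbon somewhat poor in electrons. The forecaster guessed a value for each of these two lengths and one for the barrier.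

Now to the calculation. The path has a single stage. Every question therefore goes to its one transition state, and geometry comes first.

The optimised structure has N1-C6 at 2.18 Å at the transition state. The forecast of 2.18 Å for N1-C6 is exactly the calculated value and counts as a hit.

For the other new bond the calculation has N8-C4 at 2.10 Å. The forecast of 2.28 Å for N8-C4 is 0.18 Å longer than the calculated value.

Side by side, N1-C6 at the transition state, 2.18 Å, is longer than N8-C4, 2.10 Å. The forecast that N8-C4 would be the longer of the two does not hold. For scale, the finished ring has N1-C6 at 1.47 Å at the product end of the path and N8-C4 at 1.47 Å.

The next thing to settle is the bonding itself. The bond orders are of Wiberg's kind, in the IAO basis and the charges are IAO charges, at B3LYP-D3(BJ)/def2-SVP. The new links carry a bond order of 0.31 for N1-C6 at the transition state and a bond order of 0.38 for N8-C4. Within the two partners, the same structure shows a bond order of 1.38 for N1-N5, a bond order of 1.47 for C6-C4 and a bond order of 2.08 for N8-N5.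

How far along the way to the product do these figures stand? N1-C6 has covered 33% of the way to its product bond order, and N8-C4 has covered 38% of the way to its product bond order. The two forming bonds have made 35% of their change in bond order on average. The blind forecast that the transition state would be central does not hold: this is an early transition state.

The remaining question is the height of the barrier, and it needs an energy scale. Energies are given in electronic energy at ωB97M-V/def2-TZVP//B3LYP-D3(BJ)/def2-SVP in the gas phase and a barrier is counted from the separated molecules, unless something else is named. For the whole step the calculation gives a reaction energy of -29.3 kcal/mol at ωB97M-V/def2-TZVP//B3LYP-D3(BJ)/def2-SVP in the gas phase, in electronic energy, between the separate, relaxed molecules of the two sides.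

The climb has a price on each side of the reaction. For the azide the calculation has an electronic distortion energy of partner A of 23.2 kcal/mol at B3LYP-D3(BJ)/def2-SVP in the gas phase. Beside it stands an electronic distortion energy of partner B of 9.9 kcal/mol at B3LYP-D3(BJ)/def2-SVP in the gas phase. The contact between the two molecules contributes an electronic interaction energy of -17.3 kcal/mol between the two distorted partners at the transition state at B3LYP-D3(BJ)/def2-SVP in the gas phase.

The climb itself first appears as a barrier of 15.7 kcal/mol at B3LYP-D3(BJ)/def2-SVP in the gas phase, in electronic energy, above the separated molecules. The figure the question asks for is a barrier of 22.0 kcal/mol at ωB97M-V/def2-TZVP//B3LYP-D3(BJ)/def2-SVP in the gas phase, in electronic energy, above the separated molecules. The blind forecast of 21.0 kcal/mol for the barrier in electronic energy above the separated molecules at ωB97M-V/def2-TZVP//B3LYP-D3(BJ)/def2-SVP in the gas phase lies 1.0 kcal/mol under the calculated value and counts as a hit.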